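Student: Here is the step, `C[C:9]1=[C:1](F)[N:5](C)[C:4](=[O:3])[C:6]1=O>>C[C:9](/[C:1](F)=[N:5]/C)=[C:6]=O.[C-:4]#[O+:3]`: how high is its barrier, and what does its transition state look like?

Tutor: The forecaster thought of C4 first: that ring carbon would depart with its oxygen O3. Let us read the drawing alongside that thought. The ring holds five atoms, C9, C1, N5, C4 and C6, with fluorine on C1, a methyl group on N5, another on C9, and oxygens on C4 and C6. Two bonds break, N5-C4 and C4-C6. N5-C1 rises to a double bond, C6-C9 rises to a double bond, C4-O3 rises to a triple bond, and C9-C1 drops to a single bond. As drawn, from left to right, this step is a loss of carbon monoxide from a pyrrole-2,3-dione to an imidoylketene.

Now the two breaking bonds, as they looked from the structures alone. The forecaster reasoned that C4-C6 would be long and weak in the reactant because it joined two carbonyl carbons. It expected that bond to stretch furthest at the transition state. The forecaster argued that N5-C4 would resist because the lone pair of N5 would donate into the carbonyl group at C4. It pictured that bond as having only begun to lengthen at the transition state. The forecaster reasoned that carbon monoxide would have to leave a closed ring and that the amide bond would have to be sacrificed. It expected little help from charge separation, and it inferred a figure for the barrier from these points. The forecaster judged overall progress to be intermediate and pictured a central transition state.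

We can now go through the calculation one item at a time, beginning with the geometry. The optimised structures have C4-C6 measuring 1.57 Å at the reactant end of the path and C4-C6 measuring 2.17 Å at the transition state. The forecast of 2.05 Å for C4-C6 was 0.12 Å too short, which counts as a hit. For the other breaking bond, they have N5-C4 measuring 1.40 Å at the reactant end of the path and N5-C4 measuring 2.14 Å at the transition state. The forecast of 1.62 Å for N5-C4 was 0.52 Å too short. N5-C4 has lengthened more than C4-C6, so the guess that C4-C6 would stretch furthest does not hold.

The saddle point joining these ends has a single imaginary frequency of 209i cm-1. N5-C4 makes up 40% of the stretching of the two breaking bonds in the imaginary mode, and C4-C6 makes up 60% of the stretching of the two breaking bonds in the imaginary mode.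

Next comes the height of that saddle point. The level is PBE0-D3(BJ)/def2-SVP//B3LYP-D3(BJ)/def2-SVP in the gas phase and the energies are given in electronic energy, unless something else is named; a barrier is counted from the reactant at its lowest located minimum. For the whole step, the calculation has a reaction energy in electronic energy between the separate, relaxed molecules of the two sides at PBE0-D3(BJ)/def2-SVP//B3LYP-D3(BJ)/def2-SVP in the gas phase that comes to 41.8 kcal/mol. The climb itself comes to a 48.4 kcal/mol barrier in electronic energy above the reactant at its lowest located minimum at PBE0-D3(BJ)/def2-SVP//B3LYP-D3(BJ)/def2-SVP in the gas phase. The blind forecast of 37.0 kcal/mol for the barrier in electronic energy above the reactant at its lowest located minimum at PBE0-D3(BJ)/def2-SVP//B3LYP-D3(BJ)/def2-SVP in the gas phase was 11.4 kcal/mol too low.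

What remains is the look of the transition state, so we need a measure of how far each bond has travelled. The bond orders are of Wiberg's kind, in the IAO basis and the charges are IAO charges, at B3LYP-D3(BJ)/def2-SVP. The bond order of N5-C4 at the transition state, 0.28, and that of C4-C6, 0.30, are about the same. Around the remaining atoms, the computed structure has a bond order of 1.70 for N5-C1 at the transition state and a bond order of 1.47 for C6-C9. Beside these stand a bond order of 1.14 for C9-C1 and a bond order of 2.36 for C4-O3. Along the path the bonds change in one stage. The step carries a synchronicity of 0.92 at the transition state. N5-C4 has covered 76% of the way to its product bond order at the transition state, and C4-C6 has covered 65% of the way to its product bond order. The two breaking bonds have made 71% of their change in bond order on average. The blind forecast that the transition state would be central does not hold: this is a late transition state. On the same geometries the more reliable ωB97M-V/def2-TZVP gives this step a barrier of 38.7 kcal/mol and a reaction energy of +22.8 kcal/mol.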